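`O=[C:4]1[CH2:9][CH:1]=[CH:3][C@H:2](C(F)(F)F)[O:6]1`

On the left of the drawing, a trifluoromethyl group and one hydrogen sit on C2, the carbon bonded to the ring oxygen O6, and the carbonyl carbon C4 stands on the other side of O6: `O=[C:4]1[CH2:9][CH:1]=[CH:3][C@H:2](C(F)(F)F)[O:6]1>>O=[C:4]=[O:6].FC(F)(F)/[CH:2]=[CH:3]/[CH:1]=[CH2:9]`. The step drawn here, read from left to right, is a retro-hetero-Diels-Alder loss of carbon dioxide from a 3,6-dihydro-2-pyranone to a diene.

The molecule on the left is a six-membered ring that holds one oxygen and one carbon-carbon double bond, and its carbonyl group makes it a cyclic ester. C9 is a methylene carbon, and its bond to C4 is one of the two bonds that break. The other is C2-O6, the bond from the carbon bearing the trifluoromethyl group to the ring oxygen. Two molecules stand on the right, and neither has a ring. One is carbon dioxide, built from C4, O6 and the carbonyl oxygen. The other is an open-chain diene of four carbons, in the order C9, C1, C3, C2, with a methylene end at C9 and the trifluoromethyl group at C2. No pair of atoms is newly joined; what is new on the right are three double bonds. C9-C1 rises to a double bond, C3-C2 rises to a double bond, and O6-C4 rises to a double bond, while C1-C3 drops to a single bond. C2 is a stereocentre on the left; on the right it is an alkene carbon, and the double bond C3-C2 is drawn trans.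

The two reaction energies told here are taken between the separate, relaxed molecules of the two sides, as the product side's energy less the reactant side's; the level is B3LYP-D3(BJ)/def2-SVP in the gas phase, for geometries and harmonic frequencies too; in this class one molecule becomes two; each species counts as an ideal gas at 1 atm, 298.15 K. The correction of this step is -15.1 kcal/mol: its reaction energy is 0.7 kcal/mol in electronic energy and -14.4 kcal/mol in free energy. One molecule ends as two, so vibration has turned into free motion: the entropy term alone comes to -12.8 kcal/mol; the remaining -2.3 kcal/mol of the correction comes from zero-point energy and thermal enthalpy. Whatever the class, over 8,144 computed steps in which one molecule becomes two, the largest with 24 non-hydrogen atoms, the median of the corrections is -15.1 kcal/mol and four in five fall between -17.1 kcal/mol and -13.3 kcal/mol; where no class is known, take 15.1 kcal/mol off the electronic reaction energy and keep a margin of 2.0 kcal/mol. The margin is too narrow for some kinds of splitting, though, which take off about 18 kcal/mol. In this class by itself 492 steps are counted: a median correction of -14.5 kcal/mol, with four in five from -15.2 kcal/mol to -13.7 kcal/mol; the step told here stands inside that range. To estimate the reaction energy in free energy of a further step of this class, take 14.5 kcal/mol off its electronic reaction energy and allow 0.8 kcal/mol, that range's farthest reach from its median; a margin here is on the correction alone, not on the reaction energy's own accuracy. For this step the coarser estimate, -14.4 kcal/mol, meets the computed value to the tenth. By the class's median, 0.7 kcal/mol less 14.5 kcal/mol, the estimate for this step is -13.8 kcal/mol: a gap of 0.6 kcal/mol to the computed -14.4 kcal/mol, inside the class's margin of 0.8 kcal/mol; of the two the rule by the count of molecules lands nearer.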